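Take the reaction as drawn, and read the groups off it: `c1ccc(O[C:6]([O:5][CH2:7][CH:2]=[CH2:8])=[CH2:3])cc1>>c1ccc(O[C:6](=[O:5])[CH2:3][CH2:8][CH:2]=[CH2:7])cc1`. What sits on the reacting atoms? The one group that carries anything beyond hydrogen is the phenoxy group, and you find it on C6. Its oxygen is bonded directly to C6, and its phenyl ring stands one atom further out. So C6 bears two oxygens, O5 and the phenoxy oxygen, and it is double-bonded to C3. And the other atoms? C3 is a bare methylene end. O5 links C6 to C7, and C7 is a methylene carbon that joins O5 to C2. C2 bears one hydrogen and is double-bonded to C8, the second bare methylene end. The allyl carbons C7, C2 and C8 carry no substituent at all.

The step drawn here, read from left to right, is a Claisen-type [3,3]-sigmatropic rearrangement of an allyl vinyl or allyl aryl ether, sulfide or amine.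

Now trace the chain through the reactant: C3, C6, O5, C7, C2, C8. You have a double bond at each end of it and the single bond O5-C7 in its middle. Which atoms join? The two ends of the chain, C3 and C8, so C3-C8 forms, a new carbon-carbon bond. Which bond goes? O5-C7 breaks, and that separates the allyl carbons from O5. That leaves four bonds, and you can read each one from the two drawings. C6-O5 rises to a double bond, which makes O5 a carbonyl oxygen. C7-C2 rises to a double bond, which turns C7 into a methylene end. C3-C6 drops to a single bond, and C2-C8 drops to a single bond.

What do you have at the end? Reactant and product are isomers. The phenoxy group is still on C6, and none of its bonds stands among those that change. C6 now carries the phenoxy group, the carbonyl oxygen O5 and C3, so the product is a phenyl ester. Its chain runs from C6 through C3, C8 and C2 to C7, and it ends in the double bond between C2 and C7. At the saddle point the six reacting atoms form a ring, and that ring has the shape of a boat.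

Counted from the minimum at the reactant end of the path, the energies are electronic, at B3LYP-D3(BJ)/def2-SVP in the gas phase; how far a bond has come is measured by the share made of its change in Wiberg bond order from end to end of the path. 20.3 kcal/mol up to the saddle point, -34.3 kcal/mol from end to end of the path. The saddle point has C3-C8 at 2.55 Å (bond order 0.24) and O5-C7 at 1.91 Å (bond order 0.44). On the mean the two forming and breaking bonds have come 38% of their way at the saddle point; the 2,117 steps of its class computed alike show a median of 44%, eight of ten between 37% and 54%: this step lies at the lower edge of that span, within a point of its end. These steps split at their median reaction energy, -16.3 kcal/mol: the more downhill half has its saddle points at a median of 41%, the other half at 46%: in this class the bonds have come less far at the saddle points of the more downhill steps; this step is of the more downhill half. Three classes, computed alike and ordered by their median reaction energies, each with that median and, behind it, the median of how far the bonds have come at its saddle points: 166 steps of the kind a 1,3-dipolar cycloaddition of a nitrile ylide to an alkene: -61.9 kcal/mol, 23%; this step's own class, 2,117 steps: -16.3 kcal/mol, 44%; 45 steps of the kind a loss of dihydrogen from a cyclohexa-1,4-diene to an arene: -3.4 kcal/mol, 47%. On a next step of this step's class allow for 10 points to either side of the class's median: eight of ten or more of its steps lie within that; less far the more downhill that next step is. At the more reliable ωB97M-V/def2-TZVP the median reaction energy for the 1,3-dipolar cycloaddition of a nitrile ylide to an alkene would be about -70 kcal/mol in place of -61.9 kcal/mol.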